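Start with what you can read off the drawing. In `[CH:6]#[N+:8][CH2-:7]` you have a chain of three atoms: N8 in the middle with a positive formal charge, C6 bearing one hydrogen and joined to N8 by a triple bond, and C7, a methylene end with a negative formal charge. In `COCC[C:9]#[CH:3]` the triple bond runs between C9 and C3. C9 carries the methoxyethyl chain, and C3 carries one hydrogen and nothing else. What can these two partners do? Each end of the three-atom chain can bond to one end of the triple bond, and that can happen in two ways.

Path 2 is drawn as `[CH:6]#[N+:8][CH2-:7].COCC[C:9]#[CH:3]>>COCC[C:9]1=[CH:3][CH2:7][N:8]=[CH:6]1`. Here C6-C9 forms and C7-C3 forms. The product `COCC[C:9]1=[CH:3][CH2:7][N:8]=[CH:6]1` has a five-membered ring. In it the carbon with the chain has C6 as its neighbour, and the methylene carbon C7 stands next to C3. Path 1 is drawn as `[CH:6]#[N+:8][CH2-:7].COCC[C:9]#[CH:3]>>COCC[C:9]1=[CH:3][CH:6]=[N:8][CH2:7]1`. Here C6-C3 forms and C7-C9 forms. Its product `COCC[C:9]1=[CH:3][CH:6]=[N:8][CH2:7]1` has a five-membered ring too. This time C7 stands beside the carbon that carries the chain. In both products C9 and C3 are joined by a double bond, and N8 is double-bonded to C6. So the atoms are the same, and the difference lies in which end meets which.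

What would you guess from the structures alone? The forecaster reasoned that C7 would hold the large lobe of the highest occupied orbital, but was probably mistaken, as in this nitrile ylide that lobe is usually placed on C6. It thought that the alkyl chain would push orbital coefficient away from C9 and onto C3. The forecaster concluded that the pairing of C7 with C3 would be the best match of lobes. It argued that on path 1 the chain would stand close to the approaching C7. The forecaster reasoned that positive character on the triple-bond carbons would sit best on C9 beside the chain. The forecaster expected that path 2 would have the lower barrier.

Unless something else is named, an energy here is an electronic energy at ωB97M-V/def2-TZVP on geometries from B3LYP-D3(BJ)/def2-SVP in the gas phase, and a barrier is counted from the separated molecules. On the barriers themselves, the blind forecast that path 2 would have the lower barrier does not hold: the barrier in electronic energy above the separated molecules at ωB97M-V/def2-TZVP//B3LYP-D3(BJ)/def2-SVP in the gas phase on path 2, 11.4 kcal/mol, and that on path 1, 11.0 kcal/mol, are about the same.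

Now walk each path to its transition state. The bond orders are of Wiberg's kind, in the IAO basis, at B3LYP-D3(BJ)/def2-SVP. How far have the new bonds come on path 2? C6-C9 has made 19% of its change in bond order at the transition state of path 2, and C7-C3 has made 22% of its change in bond order. What about the rival path? C6-C3 has made 20% of its change in bond order at the transition state of path 1, and C7-C9 has made 21% of its change in bond order. And how do its two bonds stand against each other? At the transition state of path 1, C7-C9 and C6-C3 are about equally far along. Where do the saddle points lie along the paths? The transition state is early in both paths. What of the two paths as a whole? The two paths are about the same in the mean share of their change in bond order that the two forming bonds have made and the synchronicity, all at the transition state.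

Back to the energies. How far apart are the two barriers? The barrier in electronic energy above the separated molecules at ωB97M-V/def2-TZVP//B3LYP-D3(BJ)/def2-SVP in the gas phase of path 1 and that of path 2 lie 0.4 kcal/mol apart, which counts as about the same. Can you name one path over the other? Path 1 and path 2 lie too close to name a winner. And the products? The reaction energy in electronic energy between the separate, relaxed molecules of the two sides at ωB97M-V/def2-TZVP//B3LYP-D3(BJ)/def2-SVP in the gas phase on path 2, -95.0 kcal/mol, and that on path 1, -95.3 kcal/mol, are about the same. One more pair of barriers remains for you to look at: the barrier in electronic energy above the separated molecules at B3LYP-D3(BJ)/def2-SVP in the gas phase on path 2, 8.8 kcal/mol, and that on path 1, 8.5 kcal/mol, are about the same.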